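`[H]/N=C/[c:9]1o[n:4][c:1](N)[cH:6]1`

An amino group on C1 and an imine group on C9 flank C6 in the isoxazole ring of the step `[H]/N=C/[c:9]1o[n:4][c:1](N)[cH:6]1>>[H]/N=C/[C:9]12O[N:4]1[C:1](N)=[CH:6]2`. The steps of one class all share one pattern of changing bonds between the same elements; in this step a carbon-nitrogen bond forms, an aromatic carbon-carbon bond becomes a double bond, an aromatic carbon-carbon bond becomes a single bond, an aromatic carbon-nitrogen bond becomes a single bond, an aromatic carbon-oxygen bond becomes a single bond and an aromatic nitrogen-oxygen bond becomes a single bond; the members are steps that start from one molecule, taken from two public data sets and computed anew. The class takes in which changing bonds share an atom and leaves out all else in a structure; in size the members go up to 10 non-hydrogen atoms. The reactant is a five-membered aromatic ring whose atoms run C9, oxygen, N4, C1, C6 and back to C9. C9 carries the imine group, whose carbon and nitrogen each bear one hydrogen. C1 carries the amino group, and C6 bears one hydrogen. N4 and the oxygen are adjacent and carry no substituent. C9-N4 forms between two ring atoms that are linked in the reactant through the oxygen on one side and through C1 and C6 on the other. C9-C6 drops to a single bond, C1-N4 drops to a single bond, and C1-C6 rises to a double bond. The product is bicyclic: the new bond is shared by a three-membered ring of C9, N4 and the oxygen and a four-membered ring of C9, N4, C1 and C6. C9 now has four single bonds, to the imine carbon, the oxygen, N4 and C6. N4 has three, to the oxygen, C9 and C1. C1, with its amino group, and C6, with its hydrogen, are the two ends of the double bond in the four-membered ring. The two barriers told here count from the minimum at the reactant end of the path; in this class one molecule passes through the saddle point; all at B3LYP-D3(BJ)/def2-SVP in the gas phase, the geometries and harmonic frequencies too. Zero-point energy is what a molecule's vibrations keep at absolute zero; a barrier takes in its change from starting point to saddle point. This step's barrier goes from 93.0 kcal/mol in electronic energy to 89.7 kcal/mol with zero-point energy: by -3.3 kcal/mol. The class is counted over 32 steps: their median correction is -3.2 kcal/mol, and four in five of them fall between -3.6 kcal/mol and -2.5 kcal/mol; the step told here lies inside that range. An estimate for a further step of the class: its electronic barrier with 3.2 kcal/mol taken off, give or take 0.7 kcal/mol; at least four counted steps in five bear that out. Checked on this step itself: 89.8 kcal/mol from the rule, 89.7 kcal/mol from the calculation, a distance of 0.1 kcal/mol, inside the margin.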